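At the reactant end of the path stands `C[n:2]1nn[c:9]([CH3:4])[cH:1]1`, a five-membered ring of two carbon and three nitrogen atoms. N2 carries a methyl group and is bonded to C1, the ring carbon that bears a hydrogen. C1 is bonded in turn to C9, and C9 bears the methyl carbon C4. The product, `C[N:2]1[N-][N+]#[C:9][C@@H:1]1[CH3:4]`, keeps the five-membered ring and both methyl groups, but C4 now stands on C1, which has become a stereocentre with four single bonds as drawn. C9 is left with two neighbours in the ring and is drawn with a triple bond to a positively charged nitrogen, next to a negatively charged one.

Reading one structure against the other, the event is a shift of a methyl group between neighbouring ring carbons. C9-C4 breaks, and C1-C4 forms. C1, C9 and C4 are the three atoms involved, so the reacting atoms form a ring of three at the transition state.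

What the drawings leave open can be put as questions. How far has each of the two bonds to C4 come at a given point of the path? Where in the stretch of bond change does the transition state lie? Do the bond changes come in one stage or in several? And how high is the barrier for moving a methyl group in this way?

Two conventions are needed for the answers. For the bonds, bond orders are Wiberg bond orders in the IAO basis. For the energies, unless something else is named, an energy here is an electronic energy at B3LYP-D3(BJ)/def2-SVP in the gas phase, and a barrier is counted from the minimum at the reactant end of the path.

The place to look is the methyl carbon C4 and its two distances to the ring, one to the carbon it leaves and one to the carbon it joins. The calculation gives a point in the middle of the stretch: at 50% of the stretch of the path in which the bonds change the electronic energy at B3LYP-D3(BJ)/def2-SVP in the gas phase is 102.3 kcal/mol above the minimum at the reactant end of the path, with C1-C4 at 1.81 Å (bond order 0.57), C9-C4 at 1.92 Å (0.45). The location of the transition state is the next matter, and the calculation finds that the transition state comes at 52% of the stretch of the path in which the bonds change. As for its character, judged by how far the bond changes have come, the transition state is central. On the two bonds to C4 there, the calculation finds that C9-C4 and C1-C4 are about equally far along at the transition state. The same two bonds can also be asked where each passes the midpoint of its own change: C1-C4 reaches half of its change at 46% of the stretch of the path in which the bonds change, and C9-C4 reaches half of its change at 46% of that stretch. On the question of stages, along the path the bonds change in one stage.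

Beyond the transition state the same two distances remain the thing to watch, now on the product side, with C4 again as the atom of interest. The calculation gives a further point, where at 74% of the stretch of the path in which the bonds change the electronic energy at B3LYP-D3(BJ)/def2-SVP in the gas phase is 95.5 kcal/mol above the minimum at the reactant end of the path, with C1-C4 at 1.62 Å (bond order 0.85), C9-C4 at 2.11 Å (0.17).

There remains the height of the barrier. For this methyl shift the calculation gives a barrier of 102.4 kcal/mol in electronic energy above the minimum at the reactant end of the path at B3LYP-D3(BJ)/def2-SVP in the gas phase. With the energy taken again on the same geometries, it gives a barrier of 97.2 kcal/mol in electronic energy above the minimum at the reactant end of the path at ωB97M-V/def2-TZVP//B3LYP-D3(BJ)/def2-SVP in the gas phase.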